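Begin with the ring of atoms in which the bonds change: at the saddle point of this step the reacting atoms form a ring of six atoms, a boat, and you can pick them out of the labelled reaction, `COC(=O)[C:6]([CH2:4][C@H:5](F)[CH:9]=[CH2:8])=[CH2:2]>>COC(=O)[C:6](=[CH2:4])[CH2:2][CH2:8]/[CH:9]=[CH:5]\F`. Which atoms are they? Walk around: C2, C6, C4, C5, C9, C8, and back to C2. On the left, C6 carries the ester group and a double bond to C2, C4 links C6 to C5, C5 carries the fluorine, and C9 is joined to C8 by a double bond. What has to happen? C8-C2 forms and C5-C4 breaks. C9-C5 rises to a double bond, and so does C4-C6, while C8-C9 drops to a single bond, and so does C6-C2. The step drawn here, read from left to right, is a Cope rearrangement.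

The saddle point and the minima on both sides were optimised at B3LYP-D3(BJ)/def2-SVP in the gas phase; every other level here is a single point on those geometries. What are you asking, then? How high is the barrier, what does each other level give on those structures, and how far does each differ from the geometry's own level?

What follows is electronic energy at B3LYP-D3(BJ)/def2-SVP in the gas phase, with each barrier counted from the reactant at its lowest located minimum, wherever nothing else is named. This step has a barrier of 39.9 kcal/mol in electronic energy above the reactant at its lowest located minimum at B3LYP-D3(BJ)/def2-SVP in the gas phase. Now the single points, one level after another. The calculation gives a barrier of 41.6 kcal/mol in electronic energy above the reactant at its lowest located minimum at B3LYP/6-31G(d)//B3LYP-D3(BJ)/def2-SVP in the gas phase. The next single point comes to a barrier of 42.1 kcal/mol in electronic energy above the reactant at its lowest located minimum at B3LYP/def2-SVP//B3LYP-D3(BJ)/def2-SVP in the gas phase. Then you have a barrier of 39.4 kcal/mol in electronic energy above the reactant at its lowest located minimum at B3LYP-D3(BJ)/6-31G(d)//B3LYP-D3(BJ)/def2-SVP in the gas phase. The last single point stands at a barrier of 39.0 kcal/mol in electronic energy above the reactant at its lowest located minimum at B3LYP-D3(BJ)/def2-TZVP//B3LYP-D3(BJ)/def2-SVP in the gas phase.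

And the two ends of the path? For the two minima you start from a reaction energy that comes to 1.0 kcal/mol in electronic energy between the reactant and the product, each at its lowest located minimum at B3LYP-D3(BJ)/def2-SVP in the gas phase. The single points open with a reaction energy that comes to 0.0 kcal/mol in electronic energy between the reactant and the product, each at its lowest located minimum at B3LYP/6-31G(d)//B3LYP-D3(BJ)/def2-SVP in the gas phase. Next comes a reaction energy that comes to 0.2 kcal/mol in electronic energy between the reactant and the product, each at its lowest located minimum at B3LYP/def2-SVP//B3LYP-D3(BJ)/def2-SVP in the gas phase. After that you have a reaction energy that comes to 0.8 kcal/mol in electronic energy between the reactant and the product, each at its lowest located minimum at B3LYP-D3(BJ)/6-31G(d)//B3LYP-D3(BJ)/def2-SVP in the gas phase. The last entry is a reaction energy that comes to 0.6 kcal/mol in electronic energy between the reactant and the product, each at its lowest located minimum at B3LYP-D3(BJ)/def2-TZVP//B3LYP-D3(BJ)/def2-SVP in the gas phase.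

How far does each barrier stand from the geometry's own level? Take the levels in the same sequence. With B3LYP-D3(BJ)/def2-SVP as the reference, B3LYP/6-31G(d)//B3LYP-D3(BJ)/def2-SVP gives a barrier, counted from the reactant at its lowest located minimum, that is 1.7 kcal/mol higher, in electronic energy in the gas phase. Turning to the next level, with B3LYP-D3(BJ)/def2-SVP as the reference, B3LYP/def2-SVP//B3LYP-D3(BJ)/def2-SVP gives a barrier, counted from the reactant at its lowest located minimum, that is 2.2 kcal/mol higher, in electronic energy in the gas phase. On the third single point, with B3LYP-D3(BJ)/def2-SVP as the reference, B3LYP-D3(BJ)/6-31G(d)//B3LYP-D3(BJ)/def2-SVP moves the barrier, counted from the reactant at its lowest located minimum, by no more than 0.5 kcal/mol, in electronic energy in the gas phase: the two values count as about the same. On the fourth, with B3LYP-D3(BJ)/def2-SVP as the reference, B3LYP-D3(BJ)/def2-TZVP//B3LYP-D3(BJ)/def2-SVP moves the barrier, counted from the reactant at its lowest located minimum, by no more than 0.9 kcal/mol, in electronic energy in the gas phase: the two values count as about the same.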